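Two bonds have to be made in `Cl[C:2]#[N+:8][O-:4].CC[C:5](C(=O)OC)=[CH2:6]>>CC[C@:5]1(C(=O)OC)[C:2](Cl)=[N:8][O:4][CH2:6]1`: C2-C5 and O4-C6. In the same step C2-N8 drops to a double bond and C5-C6 drops to a single bond. No bond is lost outright: every pair of atoms joined on the left stays joined on the right. The left-hand partner is a nitrile oxide: C2 carries the chlorine and stands in a triple bond to N8, N8 is joined to O4, and the drawing puts a formal positive charge on N8 and a formal negative charge on O4. The right-hand partner is an alkene with a methylene end, C6, and a disubstituted carbon, C5, that bears an ethyl group and a methyl ester. The three atoms C2, N8 and O4 form a chain, and its two ends, C2 and O4, are the atoms that take up new bonds; C5 and C6 are the two atoms of the double bond that receive them. The drawn pairing joins C2 to the substituted carbon C5 and O4 to the methylene carbon C6. Read along the new connections, the atoms run C2, C5, C6, O4, N8 and back to C2, so a five-membered ring closes. The product carries no formal charges: N8 is doubly bonded to C2 and singly bonded to O4, and the chlorine stays on C2. C5 ends up as a ring carbon with four different substituents, the ethyl group, the ester group, C2 and C6, and the product is drawn with one configuration at this centre. C6 is now a ring methylene bonded to O4 and C5. At the saddle point of this step, the calculation has the reacting atoms in a ring of five atoms, and the ester carbonyl group is s-trans to the reacting C5-C6 double bond.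

Each number in a solvent rests on single points at the gas-phase geometries, in electronic energy at B3LYP-D3(BJ)/def2-SVP, and is set against the gas phase; the barrier is counted from the complex of the two partners; up to 0.5 kcal/mol counts as about the same. For the joining of C2 to C5 and of O4 to C6, the calculation gives a barrier of 9.9 kcal/mol in the gas phase. With the conductor-like model, acetonitrile raises the barrier by 0.6 kcal/mol; toluene raises it by 0.3 kcal/mol: the second counts as about the same as in the gas phase. With SMD, acetonitrile raises the barrier by 0.2 kcal/mol; toluene raises it by 0.3 kcal/mol: both count as about the same as in the gas phase. The conductor-like model and SMD lie within 0.5 kcal/mol of each other in the barrier, for each solvent. By charge is meant the IAO charge. The labelled atoms are, as drawn, the chlorine-bearing carbon C2, N8, O4, the alkene carbon C5 with its ethyl and ester groups, and the methylene carbon C6; at them C2-C5 and O4-C6 form, C2-N8 drops to a double bond, and C5-C6 drops to a single bond. Signs aside, the labelled atoms bear 0.25 e less charge at the transition state than at the reactant end of the path. Take 100 steps computed alike whose labelled atoms bear over 0.10 e less charge, signs aside, at the transition state: acetonitrile in the conductor-like model lowers the barrier in 31 of them, leaves it about the same in 38 and raises it in 31; this step is among the 31 with the higher barrier; in SMD acetonitrile leaves this step's barrier about the same.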